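The acetyl member is drawn as `COC(=O)[N-:7][N+:1](C)=[CH2:4].CC(=O)[C:9](C)=[CH2:2]>>COC(=O)[N:7]1[N:1](C)[CH2:4][CH2:2][C@:9]1(C)C(C)=O`, and the formyl member as `COC(=O)[N-:7][N+:1](C)=[CH2:4].C[C:9](C=O)=[CH2:2]>>COC(=O)[N:7]1[N:1](C)[CH2:4][CH2:2][C@@:9]1(C)C=O`. One class holds both reactions shown: taken from left to right as drawn, either one is a 1,3-dipolar cycloaddition of an azomethine imine to an alkene.

Both members have the same azomethine imine on the left-hand side: N1 carries a positive formal charge, a methyl group and a double bond to the methylene carbon C4, while N7, bonded to N1, carries a negative formal charge and a methoxycarbonyl group. Beside it in each reaction stands an alkene in which the methylene carbon C2 is double-bonded to C9, and C9 carries a methyl group. The right-hand side of each reaction is one neutral molecule with a five-membered ring of N1, C4, C2, C9 and N7. In both members, two bonds form, C4-C2 and N7-C9, and these close the ring. C4-N1 drops to a single bond, C2-C9 drops to a single bond, and the formal charges on N1 and N7 are gone. The one group changed is the carbonyl substituent on C9: the acetyl member has an acetyl group there, the formyl member a formyl group. On the left-hand side this group sits on the alkene carbon C9; on the right-hand side it sits on the same atom, now a ring carbon bonded to N7. On both sides it stands directly on an atom whose bonds change.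

Either member's reaction energy is a difference between the separate, relaxed molecules of the two sides: right-hand side less left-hand side; lower means further towards the negative; at 1.0 kcal/mol or less apart, two reaction energies are too close to call; the reaction energies compared are electronic ones, from the single level B3LYP-D3(BJ)/def2-SVP; the four numbers rest on the structures optimised in the gas phase. The reaction energies in the gas phase are -49.3 kcal/mol (the acetyl member) and -46.2 kcal/mol (the formyl member): a difference of 3.1 kcal/mol, and the acetyl member lies lower. In a conductor-like polarizable continuum model of toluene, -46.8 kcal/mol is computed as the reaction energy of the acetyl member, -43.1 kcal/mol as that of the formyl member; the two differ by 3.7 kcal/mol, with the acetyl member the lower. Subtracting the acetyl member's reaction energy from the formyl member's gives the energy of a formal exchange: the formyl member's reaction forwards, the acetyl member's backwards. As the medium changes, the acetyl member's reaction energy shifts by +2.5 kcal/mol, the formyl member's by +3.1 kcal/mol: the difference goes from +3.1 kcal/mol to +3.7 kcal/mol, a change of 0.6 kcal/mol. The count for this class covers 288 pairs built from 303 reactions: 0.4 kcal/mol is the median size of a difference's change, 2.9 kcal/mol that of a reaction energy's shift; in eight pairs out of ten the change is 0.8 kcal/mol or less; of 200 pairs with a lower member in the gas phase, that member is still the lower in the conductor-like model of toluene in 184, the other one in none, and the call is too close in 16; the pairs counted for the class include this pair. For one more pair from the class, no correction is applied: the difference in the gas phase is taken over in the conductor-like model of toluene, and eight times out of ten that misses by 0.8 kcal/mol or less; in 184 of the 200 ranked pairs the lower member stays the same; one reaction energy alone shifts by 2.9 kcal/mol in the median, at least double the 0.4 kcal/mol of a difference; the counts compare one setting with the other and give no verdict on the continuum model. Carried over unchanged, this pair's difference would be off by 0.6 kcal/mol, within the 0.8 kcal/mol allowed; and the acetyl member keeps the lower reaction energy from the gas phase to the conductor-like model of toluene.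

How often such an estimate holds was counted on some computed cases of the class; for further cases it may hold less often.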